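I start from what the forecaster could see. It had the structures, the bonds that change, the method and the medium. It had no energy, no length and no bond order from the calculation.

Let me lay out the same material. The reactant is `C=[CH:5][N:4](O)[N:2]=[CH2:7]`. N4 carries a hydroxyl group, a vinyl group through C5, and N2. N2 is double-bonded to the methylene carbon C7, and H7 sits on C7. The products are `C=[CH2:5]` and `O[N:4]=[N+:2]=[CH-:7]`. I read the changes off directly. C7-H7 breaks. C5-H7 forms. N4-C5 breaks. Ethylene leaves, and what stays behind is drawn with a positive N2 and a negative C7. The reacting atoms are C7, N2, N4, C5 and H7, a ring of five atoms at the transition state.

Now the forecast. The forecaster reasoned that a hydrogen handed across so small a ring would need a bent and awkward arrangement. It expected this geometry to push the barrier above that of an ordinary retro-ene step. The forecaster judged that the hydroxyl group would give no help to the breaking bond at N4. It thought the charge-separated fragment should be costly to make. The forecaster concluded that a costly product and an awkward ring should place the transition state late. It pictured the hydrogen more than midway across, yet it guessed that the forming bond to C5 would still be somewhat longer than the breaking bond to C7.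

I move on to the calculation, geometry to begin with. I take the forming bond. The optimised saddle point has a C5-H7 distance of 1.25 Å at the transition state, and the same bond ends as a C5-H7 distance of 1.09 Å at the product end of the path. The blind forecast of 1.40 Å for C5-H7 at the transition state is 0.15 Å longer than the calculated value and counts as a hit.

Then the bond that H7 leaves. It starts from a C7-H7 distance of 1.10 Å at the reactant end of the path, and at the saddle point I find a C7-H7 distance of 1.54 Å at the transition state. On this length, the forecast of 1.35 Å for C7-H7 is 0.19 Å shorter than the calculated value. The guess that the forming C5-H7 bond would be longer than the breaking C7-H7 bond does not hold: at the saddle point it is the shorter of the two.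

The third bond is the one to nitrogen. Computed, it goes from an N4-C5 distance of 1.39 Å at the reactant end of the path to an N4-C5 distance of 1.98 Å at the transition state.

How far along is each bond? I need a convention for that: bond orders are Wiberg bond orders in the IAO basis and charges are IAO charges, at B3LYP-D3(BJ)/def2-SVP. For the hydrogen's two bonds, C5-H7 has covered 65% of the way to its product bond order at the transition state, and C7-H7 has covered 65% of the way to its product bond order. For the bond to nitrogen, N4-C5 has covered 61% of the way to its product bond order. Over the whole set, on average the three forming and breaking bonds stand at 64% of their change in bond order. The calculation also reports a synchronicity of 0.98 at the transition state. Regarding where the saddle point lies, the blind forecast that the transition state would be late holds: the saddle point is late.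

What is left is the height. A word on the energies: what follows is electronic energy at ωB97M-V/def2-TZVP on geometries from B3LYP-D3(BJ)/def2-SVP in the gas phase wherever nothing else is named, with each barrier counted from the minimum at the reactant end of the path. The step ends at a 41.2 kcal/mol reaction energy in electronic energy between the minima at the two ends of the path at ωB97M-V/def2-TZVP//B3LYP-D3(BJ)/def2-SVP in the gas phase. The climb to the saddle point comes out as a barrier of 76.2 kcal/mol in electronic energy above the minimum at the reactant end of the path at ωB97M-V/def2-TZVP//B3LYP-D3(BJ)/def2-SVP in the gas phase. The blind forecast of 50.0 kcal/mol for the barrier in electronic energy above the minimum at the reactant end of the path at ωB97M-V/def2-TZVP//B3LYP-D3(BJ)/def2-SVP in the gas phase lies 26.2 kcal/mol under the calculated value.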